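`FC(F)(F)[C:8]1=[C:2](c2cccnc2)[CH2:1][N:5]=[N:4][CH2:7]1`

Which number is the barrier of this step, when several get quoted for one saddle point?

Let us start with the molecule. The reactant is a six-membered ring with two neighbouring nitrogens joined by a double bond. N5 is bonded to the methylene carbon C1, and N4 to the methylene carbon C7. C1 stands next to C2, which carries a pyridine ring, and C7 stands next to C8, which carries the trifluoromethyl group. C2 and C8 are joined by the ring's carbon-carbon double bond.

The step as drawn is `FC(F)(F)[C:8]1=[C:2](c2cccnc2)[CH2:1][N:5]=[N:4][CH2:7]1>>FC(F)(F)[C:8]([C:2](c1cccnc1)=[CH2:1])=[CH2:7].[N:5]#[N:4]`.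

As drawn, from left to right, this step is a retro-Diels-Alder loss of dinitrogen from a 3,6-dihydropyridazine to a diene.

Reading the two sides, C1-N5 and C7-N4 break. C1-C2 rises to a double bond, C8-C7 rises to a double bond, N4-N5 rises to a triple bond, and C2-C8 drops to a single bond. N4 and N5 leave as dinitrogen.

So your question divides into smaller ones. How high is the saddle point above the reactant? What happens to that height when the kind of energy changes, and when the level of theory changes? And where does the step end? Each answer belongs to the same saddle point; what changes is what we count.

First we need a convention: unless something else is named, an energy here is an electronic energy at ωB97M-V/def2-TZVP on geometries from B3LYP-D3(BJ)/def2-SVP in the gas phase, and a barrier is counted from the reactant at its lowest located minimum. On that footing, the calculation finds a barrier of 13.2 kcal/mol in electronic energy above the reactant at its lowest located minimum at ωB97M-V/def2-TZVP//B3LYP-D3(BJ)/def2-SVP in the gas phase.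

Now take the kinds of energy one at a time. Zero-point energy is the vibrational energy that every molecule retains even at absolute zero. With that term in place, the step shows a barrier of 11.3 kcal/mol in electronic energy with zero-point energy above the reactant at its lowest located minimum at ωB97M-V/def2-TZVP//B3LYP-D3(BJ)/def2-SVP in the gas phase. Enthalpy brings a barrier of 11.5 kcal/mol in enthalpy above the reactant at its lowest located minimum at ωB97M-V/def2-TZVP//B3LYP-D3(BJ)/def2-SVP in the gas phase. Free energy comes next, as a barrier of 11.1 kcal/mol in free energy (harmonic, 1 atm) above the reactant at its lowest located minimum at ωB97M-V/def2-TZVP//B3LYP-D3(BJ)/def2-SVP in the gas phase. The treatment of the low modes is a further choice, and it leads to a barrier of 11.3 kcal/mol in free energy (low modes after Grimme, 1 atm) above the reactant at its lowest located minimum at ωB97M-V/def2-TZVP//B3LYP-D3(BJ)/def2-SVP in the gas phase. The standard state is the last choice here. The harmonic treatment then has a barrier of 11.1 kcal/mol in free energy (harmonic, 1 M) above the reactant at its lowest located minimum at ωB97M-V/def2-TZVP//B3LYP-D3(BJ)/def2-SVP in the gas phase, and the low-mode treatment has a barrier of 11.3 kcal/mol in free energy (low modes after Grimme, 1 M) above the reactant at its lowest located minimum at ωB97M-V/def2-TZVP//B3LYP-D3(BJ)/def2-SVP in the gas phase. The same walk can be taken at the level of the geometries, where going from electronic energy to free energy (harmonic, 1 atm) at B3LYP-D3(BJ)/def2-SVP in the gas phase lowers the barrier, counted from the reactant at its lowest located minimum, by 2.1 kcal/mol.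

Next, keep the geometries and change the level of theory. On the geometries optimised at B3LYP-D3(BJ)/def2-SVP, the saddle point's and those of the minima on both sides, the barrier in electronic energy above the reactant at its lowest located minimum in the gas phase comes to 10.6 kcal/mol at B3LYP-D3(BJ)/def2-SVP, 11.9 kcal/mol at M06-2X/6-311+G(d,p), 13.1 kcal/mol at PBE0-D3(BJ)/def2-TZVP and 13.2 kcal/mol at ωB97M-V/def2-TZVP. Two of these can be placed directly against the level of the geometries. Set against B3LYP-D3(BJ)/def2-SVP, M06-2X/6-311+G(d,p)//B3LYP-D3(BJ)/def2-SVP raises the barrier, counted from the reactant at its lowest located minimum, by 1.3 kcal/mol, both in electronic energy in the gas phase. In the same way, set against B3LYP-D3(BJ)/def2-SVP, PBE0-D3(BJ)/def2-TZVP//B3LYP-D3(BJ)/def2-SVP raises the barrier, counted from the reactant at its lowest located minimum, by 2.5 kcal/mol, both in electronic energy in the gas phase.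

That leaves the far end of the path. The step has a -31.5 kcal/mol reaction energy in electronic energy between the minima at the two ends of the path at B3LYP-D3(BJ)/def2-SVP in the gas phase. The reaction has a -37.3 kcal/mol reaction energy in electronic energy between the minima at the two ends of the path at ωB97M-V/def2-TZVP//B3LYP-D3(BJ)/def2-SVP in the gas phase.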